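`O=[C:9]1[CH2:2][CH2:3][N:6]1c1ccncc1`

The bonds at issue are C2-C9 and C3-N6 in `O=[C:9]1[CH2:2][CH2:3][N:6]1c1ccncc1>>O=[C:9]=[N:6]c1ccncc1.[CH2:2]=[CH2:3]`.

As drawn, from left to right, this step is a [2+2] cycloreversion of a beta-lactam to an alkene and an isocyanate.

What is the reactant? The molecule `O=[C:9]1[CH2:2][CH2:3][N:6]1c1ccncc1` has a ring of four atoms, running N6, C9, C2, C3 and back to N6.

What sits on those atoms? C9 is the carbonyl carbon, with its oxygen outside the ring. C2 and C3 are methylene carbons, each with two hydrogens. N6 is the amide nitrogen and bears no hydrogen; its third bond goes to a pyridine ring, at the carbon opposite the ring nitrogen.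

Which bonds are lost? C2-C9 breaks and C3-N6 breaks, and the four-membered ring opens into two molecules.

What is new in the products? C2-C3 rises to a double bond, giving ethene, `C=C`. N6-C9 rises to a double bond, giving the isocyanate `O=[C:9]=[N:6]c1ccncc1`, in which C9 bears two double bonds, one to N6 and one to its oxygen.

Gas phase, electronic energies, barriers from the reactant at its lowest located minimum; the geometries come from B3LYP-D3(BJ)/def2-SVP.

At B3LYP/def2-SVP this step's barrier is 57.9 kcal/mol, at B3LYP-D3(BJ)/def2-SVP 58.2 kcal/mol: a move by +0.3 kcal/mol. The 43 steps of its class computed alike show 0.0 kcal/mol in the median for that change, eight of ten between -0.4 kcal/mol and +0.3 kcal/mol: this step lies at the upper edge of that span. In the median the class hardly moves, by 0.0 kcal/mol: what matters is the allowance; what carries over to a next step computed alike is the barrier at B3LYP/def2-SVP plus the class's median, with an allowance of 0.4 kcal/mol, as an estimate of the barrier at B3LYP-D3(BJ)/def2-SVP: eight of ten or more of the counted steps lay inside. This step itself: 57.9 kcal/mol at B3LYP/def2-SVP against 58.2 kcal/mol at B3LYP-D3(BJ)/def2-SVP, 0.3 kcal/mol apart; with the median added 57.9 kcal/mol, 0.3 kcal/mol apart: within the allowance. This step is one of the 43 steps counted.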